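`C[C:7](C)=[S+:6][O-:4].CC(=O)N(C)C[C:2]#[CH:8]`

Five atoms make up the ring in which the bonds change: C7, S6, O4, C8 and C2. They come from two molecules, and the reaction as drawn is `C[C:7](C)=[S+:6][O-:4].CC(=O)N(C)C[C:2]#[CH:8]>>CC(=O)N(C)C[C:2]1=[CH:8][O:4][S:6][C:7]1(C)C`. The step drawn here, read from left to right, is a 1,3-dipolar cycloaddition of a sulfine (a thiocarbonyl oxide) to an alkyne. In the sulfine, C7 carries two methyl groups and is joined by a double bond to S6; S6 bears the formal positive charge and holds O4, which bears the formal negative charge. In the alkyne, C2 and C8 share the triple bond; C8 is the terminal carbon and carries hydrogen, while C2 carries a methylene group linked to an amide nitrogen, which in turn bears a methyl group and an acetyl group. C7, S6 and O4 are the three atoms contributed by the sulfine; C2 and C8 are the two contributed by the alkyne. Two bonds form, C7-C2 and O4-C8. As drawn, C7-S6 drops to a single bond and C2-C8 drops to a double bond. The drawn product holds a ring of five atoms with no formal charges. C7 keeps both methyl groups, and C2 keeps the methylene group.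

The energies and bond orders along the path rest on two conventions. Barriers are counted from the complex of the two partners; unless something else is named they are given in electronic energy, in the gas phase, at B3LYP-D3(BJ)/def2-SVP. Bond orders are Wiberg bond orders in the IAO basis. Three questions stay open: the height of the barrier, the place of the transition state on the path, and the extent of the bond changes there.

Two pairs of atoms deserve attention along the path: C7 with C2, and O4 with C8. For these pairs, at 24% of the stretch of the path in which the bonds change the electronic energy at B3LYP-D3(BJ)/def2-SVP in the gas phase is 21.3 kcal/mol above the complex of the two partners, with C7-C2 at 2.48 Å (bond order 0.16), O4-C8 at 2.19 Å (0.20). What is the height of the barrier? The calculation gives a barrier in electronic energy above the complex of the two partners at B3LYP-D3(BJ)/def2-SVP in the gas phase that comes to 23.8 kcal/mol, next to a barrier in electronic energy above the complex of the two partners at ωB97M-V/def2-TZVP//B3LYP-D3(BJ)/def2-SVP in the gas phase that comes to 31.5 kcal/mol. Where does the transition state lie? The transition state comes at 37% of the stretch of the path in which the bonds change. Its ring holds the five atoms C7, S6, O4, C8 and C2. How far have the bond changes come at that point? Judged by how far the bond changes have come, the transition state is early. The path runs in one stage.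

The bonds to look at next are C7-C2 and O4-C8. At 76% of the stretch of the path in which the bonds change the electronic energy at B3LYP-D3(BJ)/def2-SVP in the gas phase is 6.7 kcal/mol below the complex of the two partners, with C7-C2 at 1.92 Å (bond order 0.79), O4-C8 at 1.61 Å (0.88). At 76% of that stretch the path is not yet at its end: the energy there lies 44.3 kcal/mol above the minimum at the product end of the path. For the whole step the calculation finds a reaction energy of -51.0 kcal/mol in electronic energy between the minima at the two ends of the path at B3LYP-D3(BJ)/def2-SVP in the gas phase. A basis as small as def2-SVP describes oxidised sulfur poorly. With the geometries unchanged, a better level, ωB97M-V/def2-TZVP, gives this step a reaction energy of -42.3 kcal/mol.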